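Note to self, bonds to make and break in `CC(C)C/[CH:1]=[CH:4]\[O:5][CH2:2]/[CH:6]=[CH:8]/C>>CC(C)C[C@@H:1]([C@H:8](C)[CH:6]=[CH2:2])[CH:4]=[O:5]`: C1-C8 forms and O5-C2 breaks. Four other bonds change order. C4-O5 rises to a double bond and C2-C6 rises to a double bond. C1-C4 drops to a single bond and C6-C8 drops to a single bond.

Now read the reactant along its open chain. C1 carries the isobutyl group and a double bond to C4. C4 is joined to O5, O5 to the methylene carbon C2, and C2 to C6. C6 has a double bond to C8, and C8 carries a methyl group. So this is an allyl vinyl ether, and C1 and C8, the two ends of the chain, are the atoms that have to meet. Across the C1-C4 double bond, the isobutyl group and O5 stand on the same side. Across the C6-C8 double bond, the methyl group and C2 stand on opposite sides.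

Then the product. O5 has lost C2 and stays on C4, so C4 and O5 make up an aldehyde group on C1. C2 is now the methylene end of a vinyl group, C6 is its inner carbon, and that vinyl group hangs on C8. C1 bears a hydrogen, the isobutyl group, C4 and C8. C8 bears a hydrogen, the methyl group, C6 and C1. Both are stereocentres as drawn, neighbours across the new bond.

Bookkeeping: the reactant has two carbon-carbon double bonds and one ether oxygen, while the product has one carbon-carbon double bond and one carbon-oxygen double bond. Neither drawn structure has a ring, and the product is an isomer of the reactant. At the saddle point, the reacting atoms C1, C4, O5, C2, C6 and C8 form a ring of six atoms, in a boat shape.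

How high is that saddle point?

Each number in a solvent rests on single points at the gas-phase geometries, in electronic energy at B3LYP-D3(BJ)/def2-SVP, and is set against the gas phase; the barrier is counted from the minimum at the reactant end of the path; up to 0.5 kcal/mol counts as about the same. The calculation finds a barrier of 30.1 kcal/mol in the gas phase. In the conductor-like model acetonitrile lowers the barrier by 1.7 kcal/mol and toluene lowers it by 0.9 kcal/mol. In SMD acetonitrile lowers the barrier by 0.8 kcal/mol and toluene lowers it by 0.2 kcal/mol: the second counts as about the same as in the gas phase. For acetonitrile SMD leaves the barrier 0.9 kcal/mol above the conductor-like model's, the larger of the two gaps between the models. The charges are IAO charges. The labelled atoms are C1, C4, O5, C2, C6 and C8 as drawn, the six atoms of the chain, and at them C1-C8 forms, O5-C2 breaks, C4-O5 rises to a double bond, C2-C6 rises to a double bond, C1-C4 drops to a single bond and C6-C8 drops to a single bond. Signs aside, the labelled atoms bear 0.25 e more charge at the transition state than at the reactant end of the path. Take 100 steps computed alike whose labelled atoms bear over 0.10 e more charge, signs aside, at the transition state: acetonitrile in the conductor-like model lowers the barrier in 64 of them, leaves it about the same in 21 and raises it in 15; this step is among the 64 with the lower barrier; in SMD acetonitrile lowers this step's barrier.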